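What sits on the reacting atoms? In `COC[N:4]=[N+:1]=[N-:9]` the three nitrogens N4, N1 and N9 form a chain, N4 carries a methoxymethyl group, and N9 has no substituent. In `C[C:5](C=O)=[CH2:7]` the double bond C5-C7 has a bare methylene end at C7, while C5 bears a methyl group and an aldehyde group. As drawn, the reaction is `COC[N:4]=[N+:1]=[N-:9].C[C:5](C=O)=[CH2:7]>>COC[N:4]1[N:1]=[N:9][CH2:7][C@:5]1(C)C=O`.

The step drawn here, read from left to right, is a 1,3-dipolar cycloaddition of an azide to an alkene.

Which bonds change? Two bonds form, N4-C5 and N9-C7, and they close a ring of five atoms in `COC[N:4]1[N:1]=[N:9][CH2:7][C@:5]1(C)C=O`. C5-C7 drops to a single bond, and N4-N1 drops to a single bond.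

What might one foresee from this drawing? From these structures one would expect a slow step. The forecaster reasoned that the load of groups at C5 would raise the barrier somewhat. It reasoned that the aldehyde group should help the rate little, and it judged the pairing of N4 with C5 to be the less favorable one. The forecaster expected the new ring to release energy on balance, and it reasoned that losing the conjugation of the aldehyde with the alkene should cost some of that energy.

How high is the barrier? The level is ωB97M-V/def2-TZVP//B3LYP-D3(BJ)/def2-SVP in the gas phase, the energies are given in electronic energy and a barrier is counted from the separated molecules, unless something else is named. The calculation gives a barrier of 19.1 kcal/mol at ωB97M-V/def2-TZVP//B3LYP-D3(BJ)/def2-SVP in the gas phase, in electronic energy, above the separated molecules. The blind forecast of 26.0 kcal/mol for the barrier in electronic energy above the separated molecules at ωB97M-V/def2-TZVP//B3LYP-D3(BJ)/def2-SVP in the gas phase was 6.9 kcal/mol too high.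

From where is that climb counted? The two partners can also rest in a complex, the minimum at the reactant end of the path. That second starting point yields a barrier of 23.9 kcal/mol at ωB97M-V/def2-TZVP//B3LYP-D3(BJ)/def2-SVP in the gas phase, in electronic energy, above the complex of the two partners. Counted from the complex of the two partners the barrier in electronic energy at B3LYP-D3(BJ)/def2-SVP in the gas phase is 6.8 kcal/mol higher than counted from the separated molecules. One caution: in a basis of this size each partner borrows the other's basis functions once the two are close, which lowers the complex and the transition state by a few kcal/mol against the separated molecules (basis-set superposition).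

What does the choice of level do? Level after level on the same structures (the saddle point and the minima on both sides, from B3LYP-D3(BJ)/def2-SVP), the barrier in electronic energy above the separated molecules in the gas phase reads 12.2 kcal/mol at B3LYP-D3(BJ)/def2-SVP, 19.4 kcal/mol at B3LYP/6-31G(d), 11.6 kcal/mol at PBE0-D3(BJ)/def2-SVP, 20.7 kcal/mol at ωB97X-D/def2-TZVP and 19.1 kcal/mol at ωB97M-V/def2-TZVP. Each of these can be set beside the level that made the geometries. To begin, set against B3LYP-D3(BJ)/def2-SVP, B3LYP/6-31G(d)//B3LYP-D3(BJ)/def2-SVP raises the barrier, counted from the separated molecules, by 7.2 kcal/mol; both barriers are in electronic energy in the gas phase. Next, set against B3LYP-D3(BJ)/def2-SVP, ωB97X-D/def2-TZVP//B3LYP-D3(BJ)/def2-SVP raises the barrier, counted from the separated molecules, by 8.5 kcal/mol; both barriers are in electronic energy in the gas phase. Then, set against B3LYP-D3(BJ)/def2-SVP, PBE0-D3(BJ)/def2-SVP//B3LYP-D3(BJ)/def2-SVP moves the barrier, counted from the separated molecules, by 0.6 kcal/mol: the two values count as about the same; both barriers are in electronic energy in the gas phase.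

What does a continuum around the molecules do? Going from the gas phase to a conductor-like polarizable continuum model of acetonitrile at B3LYP-D3(BJ)/def2-SVP, in electronic energy, raises the barrier, counted from the separated molecules, by 1.2 kcal/mol, and going from the gas phase to the SMD (solvation model based on density) continuum model of acetonitrile at B3LYP-D3(BJ)/def2-SVP, in electronic energy, moves the barrier, counted from the separated molecules, by 0.3 kcal/mol: the two values count as about the same. For the other solvent, going from the gas phase to a conductor-like polarizable continuum model of toluene at B3LYP-D3(BJ)/def2-SVP, in electronic energy, moves the barrier, counted from the separated molecules, by 0.7 kcal/mol: the two values count as about the same, and going from the gas phase to the SMD (solvation model based on density) continuum model of toluene at B3LYP-D3(BJ)/def2-SVP, in electronic energy, moves the barrier, counted from the separated molecules, by 0.6 kcal/mol: the two values count as about the same.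

Where does the step lead? The path ends on a -18.8 kcal/mol reaction energy at ωB97M-V/def2-TZVP//B3LYP-D3(BJ)/def2-SVP in the gas phase, in electronic energy, between the minima at the two ends of the path. It also shows a -14.1 kcal/mol reaction energy at B3LYP-D3(BJ)/def2-SVP in the gas phase, in electronic energy, between the minima at the two ends of the path. The calculation adds a -28.1 kcal/mol reaction energy at ωB97M-V/def2-TZVP//B3LYP-D3(BJ)/def2-SVP in the gas phase, in electronic energy, between the separate, relaxed molecules of the two sides. The blind forecast of -20.0 kcal/mol for the reaction energy in electronic energy between the separate, relaxed molecules of the two sides at ωB97M-V/def2-TZVP//B3LYP-D3(BJ)/def2-SVP in the gas phase was 8.1 kcal/mol too high.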